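Start with the groups on the reacting atoms. On the left you have `C[N@@H+:8](Cc1ccccc1)[BH3-:3]` beside `[CH2:1]=[O:7]`. N8 carries a methyl group, a benzyl group, the boron B3 and the hydrogen H8, and it bears a formal plus charge. B3 bears a formal minus charge and holds H3 along with two further hydrogens. In the partner, C1 carries two hydrogens and is double-bonded to O7, and O7 carries nothing else. On the right you have `C[N:8](Cc1ccccc1)[BH2:3]` beside `[CH3:1][OH:7]`.

What has moved? H3 has gone from B3 to C1, and H8 has gone from N8 to O7. So you count two bonds that form, H3-C1 and H8-O7, and two that break, B3-H3 and H8-N8, while C1-O7 drops to a single bond. N8 keeps its methyl group, its benzyl group and B3, B3 keeps its two further hydrogens, and the right side shows no formal charges. Look at the atoms involved: B3 and N8 are neighbours, and so are C1 and O7. The step drawn here, read from left to right, is a transfer of two hydrogens from an amine borane to a carbonyl group.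

What do you need before you follow this along the path? Two conventions. The level is B3LYP-D3(BJ)/def2-SVP in the gas phase, the energies are given in electronic energy and a barrier is counted from the complex of the two partners, unless something else is named. By bond order is meant the Wiberg bond order in the IAO basis, by charge the IAO charge. Along the path the bonds change in one stage.

Now walk along the path from the left side of the drawing, and keep your eye on the four bonds you have just counted. Where does the transition state lie? 42% of the stretch of the path in which the bonds change lies before the transition state. Watch H3 between B3 and C1, and H8 between N8 and O7: the point at 42% of the stretch of the path in which the bonds change has an electronic energy at B3LYP-D3(BJ)/def2-SVP in the gas phase of 7.7 kcal/mol above the complex of the two partners, with 1.39 Å for H8-O7 (bond order 0.28), 1.35 Å for H3-C1 (0.47), 1.13 Å for H8-N8 (0.60), 1.39 Å for B3-H3 (0.48).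

How high is that climb? The calculation gives a barrier of 7.7 kcal/mol at B3LYP-D3(BJ)/def2-SVP in the gas phase, in electronic energy, above the complex of the two partners. Beside it stands a barrier of 12.4 kcal/mol at ωB97M-V/def2-TZVP//B3LYP-D3(BJ)/def2-SVP in the gas phase, in electronic energy, above the complex of the two partners.

Is that transition state early or late? At the transition state the four forming and breaking bonds stand, on average, at 39% of their change in bond order; under 40% counts as early and over 60% as late, so it is early; the per cent of the stretch measures something else, the place on the way.

Walk on along the path, and look at H3 and H8 once more: the point at 98% of the stretch of the path in which the bonds change has an electronic energy at B3LYP-D3(BJ)/def2-SVP in the gas phase of 14.1 kcal/mol below the complex of the two partners, with 0.97 Å for H8-O7 (bond order 0.81), 1.11 Å for H3-C1 (0.92), 1.91 Å for H8-N8 (0.06), 2.09 Å for B3-H3 (0.04). The path goes on beyond the point at 98% of that stretch: the energy there is still 6.8 kcal/mol above the minimum at the product end of the path. The step comes with a -20.9 kcal/mol reaction energy at B3LYP-D3(BJ)/def2-SVP in the gas phase, in electronic energy, between the minima at the two ends of the path.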